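`CC(C)/[CH:4]=[N+:8](/C)[CH2-:2].Cl[C:9]#[CH:5]`

What does swapping the chloro group for a methylthio group on the alkyne do to this ring closure?

Start with what the two reactions share. Both begin from the same partner, `CC(C)/[CH:4]=[N+:8](/C)[CH2-:2]`, in which N8 stands between C2, a methylene end with a formal negative charge, and C4, which carries the isopropyl group and is double-bonded to N8. The formal positive charge sits on N8, which also carries a methyl group. Both use a triple bond between C5 and C9, with a hydrogen on C5. Drawn for the chloro member, the reaction is `CC(C)/[CH:4]=[N+:8](/C)[CH2-:2].Cl[C:9]#[CH:5]>>CC(C)[C@H:4]1[N:8](C)[CH2:2][C:9](Cl)=[CH:5]1`. Two bonds form, C4-C5 and C2-C9, and the product holds a five-membered ring of C2, N8, C4, C5 and C9. C4-N8 drops to a single bond, and C5-C9 drops from a triple to a double bond.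

One thing differs: the group on C9. In one member it is chloro, in `[CH:5]#[C:9]Cl`; in the other it is methylthio, in `[CH:5]#[C:9]SC`. C9 is itself an atom that takes on a new bond, C2-C9, and its neighbour C5 takes on the other, C4-C5. The group therefore sits directly on a reacting atom.

That leaves three questions. What does the group do to the barrier? What does the transition state of each member look like? Where does each step end?

Now the energies. The setting, unless another is named: electronic energy, ωB97M-V/def2-TZVP//B3LYP-D3(BJ)/def2-SVP, the gas phase, with a barrier measured from the separated molecules. In the calculation, from the chloro member to the methylthio member the barrier in electronic energy above the separated molecules at ωB97M-V/def2-TZVP//B3LYP-D3(BJ)/def2-SVP in the gas phase goes down by 2.9 kcal/mol, from -0.6 kcal/mol to -3.5 kcal/mol.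

Turn to the transition states. The reacting atoms form a ring of five atoms in each member. Along the path, the transition state is early in both members. For the bonds, the bond orders are of Wiberg's kind, in the IAO basis, at B3LYP-D3(BJ)/def2-SVP.

The group stands on C9. The bond to ask about is then C2-C9, with C4-C5 beside it. How far has each come? For this pair, C2-C9 and C4-C5 are about equally far along at the transition state of the chloro member. Setting the two members side by side, the two members are about the same in the mean share of their change in bond order that the two forming bonds have made, the share of its change in bond order that C4-C5 has made, the share of its change in bond order that C2-C9 has made and the synchronicity, all at the transition state.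

Where does each step end? Both close to the ring drawn above, with the group still on C9. The reaction energy in electronic energy between the separate, relaxed molecules of the two sides at ωB97M-V/def2-TZVP//B3LYP-D3(BJ)/def2-SVP in the gas phase for the chloro member, -95.4 kcal/mol, is lower than that for the methylthio member, -88.0 kcal/mol.

For the method that produced the geometries, the barrier in electronic energy above the separated molecules at B3LYP-D3(BJ)/def2-SVP in the gas phase for the methylthio member, -6.4 kcal/mol, is lower than that for the chloro member, -2.9 kcal/mol.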